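`C[C@H:3]1[C:8](=O)[O:4][CH2:2][CH:7]=[C:5]1Cl>>C/[CH:3]=[C:5](\Cl)[CH:7]=[CH2:2].O=[C:8]=[O:4]`

`C[C@H:3]1[C:8](=O)[O:4][CH2:2][CH:7]=[C:5]1F>>C/[CH:3]=[C:5](\F)[CH:7]=[CH2:2].O=[C:8]=[O:4]`

Each of the two reactions drawn here, read from left to right, is a retro-hetero-Diels-Alder loss of carbon dioxide from a 3,6-dihydro-2-pyranone to a diene.

The single change between the two structures is the halogen on C5: the chloro member carries chlorine there, the fluoro member fluorine. Each reactant is a six-membered ring of five carbons and the oxygen O4. C8 is the carbonyl carbon of a cyclic ester, C2 is a methylene carbon, C3 bears a methyl group, and C5 and C7 share the ring double bond. In both members, C3-C8 and C2-O4 break. C3-C5 rises to a double bond, C7-C2 rises to a double bond, O4-C8 rises to a double bond, and C5-C7 drops to a single bond. The halogen stands on C5, an atom of neither breaking bond, directly next to C3, an end of C3-C8. The products are carbon dioxide, built from C8 and O4 with the carbonyl oxygen, and a diene with the halogen on C5 and the methyl group on C3.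

All barriers here come from one level, B3LYP-D3(BJ)/def2-SVP, in the gas phase; each structure is optimised at B3LYP-D3(BJ)/def2-SVP, and the harmonic frequencies are computed on it at the same level; at 1.0 kcal/mol or less a gap counts as too close to call; the two barriers have one kind of zero: the reactant at its lowest located minimum; 298.15 K and 1 atm, ideal gas, are the conditions of the free energies.

For the chloro member the barrier in electronic energy is 37.4 kcal/mol, for the fluoro member it is 35.6 kcal/mol, a gap of 1.8 kcal/mol with the fluoro member as the lower.

In free energy the calculation gives 35.1 kcal/mol for the chloro member and 33.7 kcal/mol for the fluoro member, a gap of 1.4 kcal/mol with the fluoro member as the lower.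

The change from electronic energy to free energy moves the chloro member's barrier by -2.3 kcal/mol and the fluoro member's by -1.9 kcal/mol; the gap, the fluoro member's barrier less the chloro member's, goes from -1.8 kcal/mol to -1.4 kcal/mol: a move of 0.4 kcal/mol.

Over 387 counted pairs, made of 306 reactions of this class, the median size of a barrier's move is 2.1 kcal/mol, that of a gap's move 0.5 kcal/mol; 1.1 kcal/mol or less holds for eight of ten gaps; counted over the 267 pairs whose gap is called in electronic energy: the same order in free energy in 242, the other order in 1, too close to call in 24; the count holds this pair too.

With a further pair of the class in view, the gap in electronic energy stands for the gap in free energy, give or take 1.1 kcal/mol in eight cases of ten; a single barrier is another matter: its median move, 2.1 kcal/mol, is at least twice the gap's, 0.5 kcal/mol; what is counted is how the change of the kind of energy carries through a pair, not the error of the harmonic treatment.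

This pair's own move of the gap, 0.4 kcal/mol, lies within the 1.1 kcal/mol of eight in ten; the pair's order holds: the fluoro member has the lower barrier in electronic energy and in free energy.

How often such an estimate holds was counted on some computed cases of the class; for further cases it may hold less often.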